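Two bonds have to be made in `C/[N+:8]([CH2-:1])=[CH:5]\c1ccc(F)cc1.[CH2:3]=[CH2:9]>>C[N:8]1[CH2:1][CH2:9][CH2:3][C@H:5]1c1ccc(F)cc1`: C5-C3 and C1-C9. What gives way are two double bonds: C3-C9 drops to a single bond and C5-N8 drops to a single bond. The step drawn here, read from left to right, is a 1,3-dipolar cycloaddition of an azomethine ylide to an alkene.

Bookkeeping on the drawing, atom by atom, so I can redo this from the structures alone. The ylide is `[CH2-:1]/[N+:8](C)=[CH:5]/c1ccc(F)cc1`: N8 carries the methyl group and the formal positive charge, C1 is a methylene end with the formal negative charge, and C5 is a carbon with one hydrogen and the fluorophenyl ring, double-bonded to N8. Its partner is `[CH2:3]=[CH2:9]`, with C3 and C9 as its two carbons, each a methylene. In `C[N:8]1[CH2:1][CH2:9][CH2:3][C@H:5]1c1ccc(F)cc1` C1 is joined to N8 and C9, C9 to C1 and C3, C3 to C9 and C5, and C5 to C3 and N8, so a ring closes: five atoms, N8, C1, C9, C3, C5, all singly bonded. N8 ends as a neutral ring nitrogen that still carries its methyl group, and the fluorophenyl ring stays on C5. C5 is the one stereocentre drawn in the product.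

Two things to pin down for these notes before any number. Unless something else is named, barriers are counted from the complex of the two partners and given in electronic energy, in the gas phase, at B3LYP-D3(BJ)/def2-SVP. For the bonds, by bond order is meant the Wiberg bond order in the IAO basis.

Now the path, from the reactant end to the product end. Where does the transition state lie? 26% of the stretch of the path in which the bonds change lies before the transition state. The pairs to watch there are C5 with C3 and C1 with C9; in the calculation, at 26% of the stretch of the path in which the bonds change, the electronic energy at B3LYP-D3(BJ)/def2-SVP in the gas phase is 1.6 kcal/mol above the complex of the two partners, with C5-C3 at 2.49 Å (bond order 0.22), C1-C9 at 2.45 Å (0.26).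

How high is that climb? The barrier comes out as a 1.6 kcal/mol barrier above the complex of the two partners, in electronic energy at B3LYP-D3(BJ)/def2-SVP in the gas phase. Beside it stands a 2.0 kcal/mol barrier above the complex of the two partners, in electronic energy at ωB97M-V/def2-TZVP//B3LYP-D3(BJ)/def2-SVP in the gas phase.

Is the transition state early or late? Early or late is judged here by the bond orders: on average the two forming bonds have come 20% of their way at the transition state (early under 40%, late over 60%), which makes it early; the place on the way, in per cent of the stretch, is a second measure. The path has a single stage.

Now the pair C5 and C3 and the pair C1 and C9 on the product side of the transition state: at 74% of the stretch of the path in which the bonds change, the electronic energy at B3LYP-D3(BJ)/def2-SVP in the gas phase is 22.1 kcal/mol below the complex of the two partners, with C5-C3 at 2.02 Å (bond order 0.74), C1-C9 at 1.86 Å (0.83). From the point at 74% of that stretch the energy has 35.7 kcal/mol yet to fall to the minimum at the product end of the path. The calculation gives a reaction energy that comes to -57.8 kcal/mol between the minima at the two ends of the path, in electronic energy at B3LYP-D3(BJ)/def2-SVP in the gas phase. This step's reaction energy is better taken from ωB97M-V/def2-TZVP, which on the same geometries gives -67.6 kcal/mol.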